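Start at the reactant end, with nothing but the drawing, and take nothing in it on trust. Two separate molecules are drawn there: the azide `COC(=O)[N:4]=[N+:5]=[N-:7]` and the alkyne `Fc1ccccc1[C:6]#[CH:8]`. In the azide, N4 carries the methoxycarbonyl group and is bonded to N5, and N5 to the terminal N7; the formal charges are plus on N5 and minus on N7. In the alkyne, C6 carries the fluorinated benzene ring and C8 carries the hydrogen. The step as drawn is `COC(=O)[N:4]=[N+:5]=[N-:7].Fc1ccccc1[C:6]#[CH:8]>>COC(=O)[n:4]1[n:5][n:7][cH:8][c:6]1-c1ccccc1F`. As drawn, from left to right, this step is a 1,3-dipolar cycloaddition of an azide to an alkyne. The product `COC(=O)[n:4]1[n:5][n:7][cH:8][c:6]1-c1ccccc1F` keeps the methoxycarbonyl group on N4, the fluorinated benzene ring on C6 and the hydrogen on C8. Its new ring has five atoms. Two bonds form to close it, N4-C6 and N7-C8. C6 and C8 stay bonded to each other in the drawn product, as do N4 and N5, and N5 and N7. Energies and distances for the two new bonds have to come from the calculation. From here on, what follows is electronic energy at B3LYP-D3(BJ)/def2-SVP in the gas phase, with each barrier counted from the complex of the two partners, wherever nothing else is named. Likewise, by bond order is meant the Wiberg bond order in the IAO basis, by charge the IAO charge.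

Start with the gap itself: how far apart do N4 and C6 stand, how far N7 and C8, and at what energy? 2% of the way along the stretch of the path in which the bonds change, the electronic energy at B3LYP-D3(BJ)/def2-SVP in the gas phase lies 15.2 kcal/mol above the complex of the two partners; N4-C6 measures 2.51 Å (bond order 0.06), N7-C8 measures 2.45 Å (0.08).

How high, then, is the barrier that these four atoms, N4, C6, N7 and C8, have to pass? The calculation arrives at a barrier that comes to 21.5 kcal/mol above the complex of the two partners, in electronic energy at B3LYP-D3(BJ)/def2-SVP in the gas phase. For the same four atoms, beside it stands a barrier that comes to 25.3 kcal/mol above the complex of the two partners, in electronic energy at ωB97M-V/def2-TZVP//B3LYP-D3(BJ)/def2-SVP in the gas phase.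

Where does the transition state lie for N4-C6 and N7-C8? The transition state is reached at 29% of the stretch of the path in which the bonds change. And how far have N4-C6 and N7-C8 come at that point, judged by bond order? At the transition state the two forming bonds stand, on average, at 23% of their change in bond order; under 40% counts as early and over 60% as late, so it is early; the per cent of the stretch measures something else, the place on the way. The path runs in one stage.

What do N4-C6 and N7-C8 measure beyond the transition state, and what is the energy there? 74% of the way along the stretch of the path in which the bonds change, the electronic energy at B3LYP-D3(BJ)/def2-SVP in the gas phase lies 11.8 kcal/mol below the complex of the two partners; N4-C6 measures 1.86 Å (bond order 0.76), N7-C8 measures 1.45 Å (1.11). The path goes on beyond the point at 74% of that stretch: the energy there is still 46.3 kcal/mol above the minimum at the product end of the path. The step as a whole comes out with a reaction energy that comes to -58.1 kcal/mol between the minima at the two ends of the path, in electronic energy at B3LYP-D3(BJ)/def2-SVP in the gas phase.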